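The question is which alkyne carbon bonds to the carbonyl carbon when `CC(C)=C=O` and `C#CC` join into a four-membered ring, and how high the barrier is on each path.

In `C[C:4](C)=[C:9]=O`, C4 carries two methyl groups and is doubly bonded to C9, and C9 carries the oxygen. In `C[C:1]#[CH:7]`, C1 carries a methyl group, C7 carries a hydrogen, and the two are triply bonded.

Two paths open from these structures. On the unsubstituted carbon to carbonyl carbon path, C9-C7 and C4-C1 form, giving `C[C:1]1=[CH:7][C:9](=O)[C:4]1(C)C`. On the substituted carbon to carbonyl carbon path, C9-C1 and C4-C7 form, giving `C[C:1]1=[CH:7][C:4](C)(C)[C:9]1=O`. In either case C4-C9 drops to a single bond, and C1 and C7 end up doubly bonded in the ring.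

From these structures the forecaster reasoned that C9 would be the site attacked by the alkyne. It reasoned that the methyl group would polarise the triple bond and leave C7 the more electron-rich end. The forecaster expected that attack of C7 on C9 would leave partial positive charge on C1 and that the methyl group could stabilise it there. The forecaster expected that bonding C1 to C9 would place that charge on bare C7 with no substituent to stabilise it. The forecaster expected that the unsubstituted carbon to carbonyl carbon path would have the lower barrier, and it judged that the margin would be moderate.

Barriers are counted from the separated molecules; unless something else is named they are given in electronic energy, in the gas phase, at ωB97M-V/def2-TZVP//B3LYP-D3(BJ)/def2-SVP. Now the two barriers. The blind forecast that the unsubstituted carbon to carbonyl carbon path would have the lower barrier holds: the barrier in electronic energy above the separated molecules at ωB97M-V/def2-TZVP//B3LYP-D3(BJ)/def2-SVP in the gas phase on the substituted carbon to carbonyl carbon path, 29.3 kcal/mol, is higher than that on the unsubstituted carbon to carbonyl carbon path, 27.1 kcal/mol. The unsubstituted carbon to carbonyl carbon path is favoured over the substituted carbon to carbonyl carbon path, of the paths computed, and the barrier in electronic energy above the separated molecules at ωB97M-V/def2-TZVP//B3LYP-D3(BJ)/def2-SVP in the gas phase of the substituted carbon to carbonyl carbon path lies 2.2 kcal/mol above that of the unsubstituted carbon to carbonyl carbon path. On the size of that gap, the blind forecast of 3.0 kcal/mol for the gap by which the unsubstituted carbon to carbonyl carbon path would lie below the other, both barriers taken in electronic energy above the separated molecules at ωB97M-V/def2-TZVP//B3LYP-D3(BJ)/def2-SVP in the gas phase, came out 0.8 kcal/mol too large, which counts as a hit.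

What do the two transition states look like? Bond orders are Wiberg bond orders in the IAO basis, at B3LYP-D3(BJ)/def2-SVP. The transition state is early in both paths. Each has two forming bonds to follow, one at C9 and one at C4.

Take the unsubstituted carbon to carbonyl carbon path, where C7 meets C9 and C1 meets C4. C9-C7 stands at 57% of its change in bond order at the transition state of the unsubstituted carbon to carbonyl carbon path, and C4-C1 stands at 17% of its change in bond order. At the transition state of the unsubstituted carbon to carbonyl carbon path, C9-C7 is further along than C4-C1.

The substituted carbon to carbonyl carbon path puts C1 on C9 and C7 on C4. C9-C1 stands at 58% of its change in bond order at the transition state of the substituted carbon to carbonyl carbon path, and C4-C7 stands at 21% of its change in bond order. At the transition state of the substituted carbon to carbonyl carbon path, C4-C7 is less advanced than C9-C1.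

The next question is how far each pair of forming bonds has come. The mean share of their change in bond order that the two forming bonds have made at the transition state of the unsubstituted carbon to carbonyl carbon path, 37%, and that at the transition state of the substituted carbon to carbonyl carbon path, 40%, are about the same. A separate question is how evenly each pair moves. The synchronicity at the transition state of the substituted carbon to carbonyl carbon path, 0.53, is larger than that at the transition state of the unsubstituted carbon to carbonyl carbon path, 0.46.

The products remain to be compared. The reaction energy in electronic energy between the separate, relaxed molecules of the two sides at ωB97M-V/def2-TZVP//B3LYP-D3(BJ)/def2-SVP in the gas phase on the substituted carbon to carbonyl carbon path, -43.0 kcal/mol, is higher than that on the unsubstituted carbon to carbonyl carbon path, -44.5 kcal/mol.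

One last pair of barriers stands beside these. The barrier in electronic energy above the separated molecules at B3LYP-D3(BJ)/def2-SVP in the gas phase on the unsubstituted carbon to carbonyl carbon path, 19.8 kcal/mol, is lower than that on the substituted carbon to carbonyl carbon path, 22.9 kcal/mol.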